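Two bonds have to break in `CC[C@@:1]1(c2cc(F)cc(F)c2)[CH2:4][C:5](=O)[O:9]1>>CC[C:1](c1cc(F)cc(F)c1)=[CH2:4].O=[C:5]=[O:9]`: C4-C5 and C1-O9. No bond forms between atoms that were apart. C4-C1 rises to a double bond, and O9-C5 rises to a double bond.

The reactant is a four-membered ring. One ring carbon carries an ethyl group and a phenyl ring with two fluorine atoms. That carbon is C1, and O9 is bonded to it.

The step drawn here, read from left to right, is a loss of carbon dioxide from a beta-lactone ([2+2] cycloreversion to an alkene).

That leaves the height of the climb. How high is the saddle point of this step, from which zero does one count it, and what becomes of the figure when the level of theory changes?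

Any height needs a convention first: the level is ωB97M-V/def2-TZVP//B3LYP-D3(BJ)/def2-SVP in the gas phase and the energies are given in electronic energy, unless something else is named; a barrier is counted from the reactant at its lowest located minimum. On that footing the step has a barrier of 40.2 kcal/mol in electronic energy above the reactant at its lowest located minimum at ωB97M-V/def2-TZVP//B3LYP-D3(BJ)/def2-SVP in the gas phase.

From which point is that counted? A single molecule goes in, so there are no separated partners and no complex to weigh against each other. The zero is a minimum of the reactant, and two minima come into question: its lowest one, used so far, and the one that stands at the reactant end of the path. The second of them is a starting point of its own. The step has a barrier of 39.3 kcal/mol in electronic energy above the minimum at the reactant end of the path at ωB97M-V/def2-TZVP//B3LYP-D3(BJ)/def2-SVP in the gas phase.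

What happens when only the level changes? The structures stay as they are, and new energies are taken on them. The barrier in electronic energy above the reactant at its lowest located minimum in the gas phase, always with the saddle point and the minima on both sides as optimised at B3LYP-D3(BJ)/def2-SVP, comes to 34.0 kcal/mol at B3LYP-D3(BJ)/def2-SVP, 40.6 kcal/mol at M06-2X/6-311+G(d,p), 43.7 kcal/mol at M06-2X/6-31G(d), 36.1 kcal/mol at PBE0-D3(BJ)/def2-TZVP and 40.2 kcal/mol at ωB97M-V/def2-TZVP.

How does each of the others stand against the level of the geometries? Set against B3LYP-D3(BJ)/def2-SVP, PBE0-D3(BJ)/def2-TZVP//B3LYP-D3(BJ)/def2-SVP raises the barrier, counted from the reactant at its lowest located minimum, by 2.1 kcal/mol, both in electronic energy in the gas phase. Next in the same comparison, set against B3LYP-D3(BJ)/def2-SVP, M06-2X/6-311+G(d,p)//B3LYP-D3(BJ)/def2-SVP raises the barrier, counted from the reactant at its lowest located minimum, by 6.6 kcal/mol, both in electronic energy in the gas phase. And last, set against B3LYP-D3(BJ)/def2-SVP, M06-2X/6-31G(d)//B3LYP-D3(BJ)/def2-SVP raises the barrier, counted from the reactant at its lowest located minimum, by 9.7 kcal/mol, both in electronic energy in the gas phase.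

Where does the step lead? It ends at the alkene and carbon dioxide, two molecules in place of one. The step has a reaction energy in electronic energy between the minima at the two ends of the path at ωB97M-V/def2-TZVP//B3LYP-D3(BJ)/def2-SVP in the gas phase that comes to -11.2 kcal/mol. The step also has a reaction energy in electronic energy between the minima at the two ends of the path at B3LYP-D3(BJ)/def2-SVP in the gas phase that comes to -14.0 kcal/mol.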